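`C=[C:3]=[CH:1][CH:2](O)O.[CH:9]#[CH:7]`

Start with the ring of atoms in which the bonds change: at the saddle point the reacting atoms form a ring of six, and you can walk round it as C2, C1, C3, C7, C9 and H2. Where do these atoms come from? Four of them belong to `C=[C:3]=[CH:1][CH:2](O)O`, an allene whose end carbon C1 carries a carbon with two hydroxyl groups and the hydrogen H2. The other two are the carbons of `[CH:9]#[CH:7]`.

Now read the product, `C=[C:3]([CH:7]=[CH2:9])[CH:1]=[C:2](O)O`, against these two molecules. C3-C7 forms, and it ties the central allene carbon to one end of the alkyne. C9-H2 forms at the other end of the alkyne. C2-H2 breaks, so the hydrogen has moved across the ring. C2-C1 rises to a double bond. C3-C1 drops to a single bond. C7-C9, drawn triple at the start, is drawn double in the product. Two molecules have become one, and what you hold is a branched triene with both hydroxyl groups on its end carbon.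

Before you meet an energy, you need the convention: unless something else is named, an energy here is an electronic energy at B3LYP-D3(BJ)/def2-SVP in the gas phase, and a barrier is counted from the separated molecules. The saddle point and the minima on both sides were optimised there, and every other level is a single point on those geometries.

What is open, then? How does the barrier move when you change the level? What does the dispersion term do to it? How high is the barrier at each level?

Take the dispersion term to begin with: at B3LYP-D3(BJ)/def2-SVP, in electronic energy, the D3(BJ) dispersion term lowers the barrier, counted from the separated molecules, by 5.4 kcal/mol. Next you change the level, and the calculation finds that going from B3LYP-D3(BJ)/def2-SVP to M06-2X/def2-TZVP//B3LYP-D3(BJ)/def2-SVP, in electronic energy in the gas phase, raises the barrier, counted from the separated molecules, by 7.8 kcal/mol. For the remaining level it finds that going from B3LYP-D3(BJ)/def2-SVP to ωB97M-V/def2-TZVP//B3LYP-D3(BJ)/def2-SVP, in electronic energy in the gas phase, raises the barrier, counted from the separated molecules, by 8.0 kcal/mol.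

And the barriers themselves? According to the calculation, the barrier in electronic energy above the separated molecules in the gas phase, always with the saddle point and the minima on both sides as optimised at B3LYP-D3(BJ)/def2-SVP, comes to 25.7 kcal/mol at B3LYP-D3(BJ)/def2-SVP, 31.0 kcal/mol at B3LYP/def2-SVP, 33.4 kcal/mol at M06-2X/def2-TZVP and 33.7 kcal/mol at ωB97M-V/def2-TZVP.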